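What are the height of the barrier, the lengths of the two forming bonds and the look of the transition state in the step `COC(=O)C[N+:2](=[CH2:8])[O-:1].FC(F)C[C:9]#[CH:3]>>COC(=O)C[N:2]1[CH2:8][CH:3]=[C:9](CC(F)F)[O:1]1`?

On seeing the structures, the forecaster thought first that the bare methylene end C8 should be free to approach the terminal alkyne carbon C3. The step drawn here, read from left to right, is a 1,3-dipolar cycloaddition of a nitrone to an alkyne. Partner A is `[CH2:8]=[N+:2]([O-:1])CC(=O)OC`, which bears O1, N2 and C8, and partner B is `[CH:3]#[C:9]CC(F)F`, which bears C3 and C9.

The structures can be read as follows. In partner A, N2 is joined to O1 and to C8, and it also carries a methylene group that leads to the ester group. In partner B, C3 is the terminal alkyne carbon and carries a hydrogen, while C9 is joined through a methylene group to the carbon that bears the two fluorines. Two bonds form, C8-C3 and O1-C9. C8-N2 drops to a single bond, and the triple bond C3-C9 becomes a double bond. The product holds a five-membered ring. Its members are O1, N2, C8, C3 and C9, in that order.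

The forecaster pictured the dipole as small and relatively poor in electrons at nitrogen. The forecaster reasoned that the fluorines should pull on the alkyne only inductively, and that partner B should stay a fairly ordinary dipolarophile. The forecaster mistook the nitrone carbon for the more nucleophilic end, which in a nitrone is the oxygen, and argued that C3 should be the more accessible one. It concluded that C8-C3 should be noticeably shorter than O1-C9 at the transition state.

For the barrier, the forecaster reasoned that alkynes should react less readily with nitrones than alkenes do, because an alkyne would have to give up its linear geometry. It expected the complex of the two partners to have paid part of the cost of organising them, while the bending and bond-forming work would still lie ahead. Both forming bonds were expected to stay long against their final values. The alkyne was expected to keep much of its triple-bond character. The forecaster concluded that the transition state should be early rather than central.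

Now to the calculation. The setting, unless another is named: free energy (low modes after Grimme, 1 atm), ωB97M-V/def2-TZVP//B3LYP-D3(BJ)/def2-SVP, the gas phase, with a barrier measured from the complex of the two partners. In the computed profile, the path has a single stage. The next question is how high the climb is. The calculation gives a 16.9 kcal/mol barrier at ωB97M-V/def2-TZVP//B3LYP-D3(BJ)/def2-SVP in the gas phase, in free energy (low modes after Grimme, 1 atm), above the complex of the two partners. The blind forecast of 24.0 kcal/mol for the barrier in free energy (low modes after Grimme, 1 atm) above the complex of the two partners at ωB97M-V/def2-TZVP//B3LYP-D3(BJ)/def2-SVP in the gas phase lies 7.1 kcal/mol over the calculated value. The closing of the ring brings a reaction energy of -43.2 kcal/mol at ωB97M-V/def2-TZVP//B3LYP-D3(BJ)/def2-SVP in the gas phase, in free energy (low modes after Grimme, 1 atm), between the minima at the two ends of the path. Across the two partners, the gap from the HOMO of partner A to the LUMO of partner B at B3LYP-D3(BJ)/def2-SVP, 7.0 eV, and the gap from the HOMO of partner B to the LUMO of partner A at B3LYP-D3(BJ)/def2-SVP, 6.9 eV, are about the same.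

Then the geometry of the saddle point. The optimised structure has C8-C3 measuring 2.19 Å at the transition state. The forecast of 2.18 Å for C8-C3 is 0.01 Å shorter than the calculated value and counts as a hit. The same structure has O1-C9 measuring 2.17 Å. The forecast of 2.38 Å for O1-C9 is 0.21 Å longer than the calculated value. The ring of the product has C8-C3 measuring 1.51 Å at the product end of the path and O1-C9 measuring 1.37 Å.

How far have the bonds come at the saddle point? The charges are IAO charges and the bond orders are of Wiberg's kind, in the IAO basis, at B3LYP-D3(BJ)/def2-SVP. The two new bonds carry a bond order of 0.34 for C8-C3 at the transition state and a bond order of 0.28 for O1-C9. The older bonds of the ring carry a bond order of 1.40 for C8-N2, a bond order of 2.51 for C3-C9 and a bond order of 1.24 for N2-O1. C8-C3 stands at 33% of its change in bond order, and O1-C9 stands at 26% of its change in bond order. On average the two forming bonds stand at 30% of their change in bond order, with a synchronicity of 0.87 at the transition state. The blind forecast that the transition state would be early holds: the saddle point is early.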